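Two bonds have to be broken in `CC[C@:2]1(c2ccccn2)[CH2:1][C:9](=O)[O:4]1>>CC[C:2](c1ccccn1)=[CH2:1].O=[C:9]=[O:4]`: C1-C9 and C2-O4. As drawn, from left to right, this step is a loss of carbon dioxide from a beta-lactone ([2+2] cycloreversion to an alkene). The left side holds one molecule, `CC[C@:2]1(c2ccccn2)[CH2:1][C:9](=O)[O:4]1`, whose four-membered ring contains three carbons and one oxygen. C9 is the carbonyl carbon of the lactone, and O4 is the ring oxygen attached to it. C1 is the ring methylene, lying between C9 and C2. C2 is a quaternary carbon carrying the ring oxygen O4, an ethyl group and a pyridine ring, attached through the ring carbon next to the nitrogen. The right side holds two molecules. One is the alkene `[CH2:1]=[C:2](CC)c1ccccn1`, with C1 as its terminal methylene and C2 as its substituted end. The other is `O=[C:9]=[O:4]`, carbon dioxide, in which C9 carries O4 and the carbonyl oxygen of the lactone. C1-C2, a single bond on the left, rises to a double bond. O4-C9, also single on the left, rises to a double bond. Each of these two double bonds joins atoms already bonded in the lactone, and no pair of atoms unbonded on the left is joined on the right. C2 is a stereocentre on the left, and the alkene has none.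

In this class one molecule becomes two; a single level serves throughout, B3LYP-D3(BJ)/def2-SVP in the gas phase, for geometries and harmonic frequencies too; a reaction energy here is the product side's energy less the reactant side's, taken between the separate, relaxed molecules of the two sides; free energies are for ideal gases at 298.15 K, each species at 1 atm. The correction of this step is -13.5 kcal/mol: its reaction energy is -6.8 kcal/mol in electronic energy and -20.3 kcal/mol in free energy. By itself the entropy term is -11.9 kcal/mol: each of the two products has translation and rotation of its own, where the one reactant had a single share; the remaining -1.6 kcal/mol of the correction comes from zero-point energy and thermal enthalpy. Over 8,144 computed steps of every class in which one molecule becomes two (up to 24 non-hydrogen atoms), the median correction is -15.1 kcal/mol, four in five from -17.1 kcal/mol to -13.3 kcal/mol; a step of an unknown class can go by this: take 15.1 kcal/mol off its electronic reaction energy, give or take 2.0 kcal/mol. That margin comes from the steps counted, most of which lose a small molecule, and does not hold for every class: many steps that split a molecule take off about 18 kcal/mol. For the 172 steps counted in this class alone the correction has a median of -13.4 kcal/mol and spans -14.3 kcal/mol to -13.1 kcal/mol in four cases of five; this step's own correction lies inside that range. Knowing the class sharpens the estimate: take 13.4 kcal/mol off the electronic reaction energy of a further step to reach the one in free energy, margin 0.9 kcal/mol, that range's farthest reach from its median; both margins are on the correction between the two kinds of energy, neither on the level's own error. Here the rule by the count of molecules yields -21.9 kcal/mol and the calculation -20.3 kcal/mol: a gap of 1.6 kcal/mol, inside that rule's margin of 2.0 kcal/mol. Worked with the class's median, -6.8 kcal/mol less 13.4 kcal/mol comes to -20.2 kcal/mol, 0.1 kcal/mol from the computed -20.3 kcal/mol, inside the class's margin of 0.9 kcal/mol; of the two the class's rule lands nearer.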